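`O=[C:6]1[O:2][C@@H:9]2[CH:5]=[CH:4][C@@:11]1(Cl)[CH:7]=[C:10]2c1ncco1>>O=[C:6]=[O:2].Cl[c:11]1[cH:4][cH:5][cH:9][c:10](-c2ncco2)[cH:7]1`

`O=[C:6]1[O:2][C@H:9]2[CH:5]=[CH:4][C@:11]1(C(F)(F)F)[CH:7]=[C:10]2c1ncco1>>O=[C:6]=[O:2].FC(F)(F)[c:11]1[cH:4][cH:5][cH:9][c:10](-c2ncco2)[cH:7]1`

The two reactions shown share their class: either one, taken from left to right as drawn, is a retro-Diels-Alder loss of carbon dioxide from the bicyclic adduct of a 2-pyrone and an alkyne.

The chloro member and the trifluoromethyl member share one bicyclic skeleton on the left-hand side and carbon dioxide on the right-hand side. In each, the left-hand side is a single molecule with C9 and C11 as bridgeheads. Three bridges link these atoms: C6 and O2, with C6 also bearing a carbonyl oxygen; C4 and C5, joined by a double bond; and C7 and C10, joined by a double bond. C10 carries an oxazole ring. The right-hand side holds two molecules: carbon dioxide, built from C6, O2 and the carbonyl oxygen, and a benzene ring running C11, C4, C5, C9, C10, C7 and back to C11. The bonds C11-C6 and C9-O2 are gone on the right-hand side, and no pair of atoms is newly joined. O2-C6 rises to a double bond. C11-C4, C11-C7, C5-C9 and C9-C10 gain double-bond character, while C4-C5 and C7-C10 give up double-bond character. The one group changed is the substituent on C11: a chlorine atom in the chloro member, a trifluoromethyl group bound through its carbon in the trifluoromethyl member. On the left-hand side it sits directly on C11, an atom whose bond to C6 breaks. On the right-hand side it stands on C11 of the benzene ring, with C7 between it and C10.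

The reaction energies compared come from the single level B3LYP-D3(BJ)/def2-SVP, for the gas phase; for both members the reaction energy is taken between the separate, relaxed molecules of the two sides, right-hand side less left-hand side; two reaction energies within 1.0 kcal/mol of each other are too close to call; otherwise the more negative one is named as the lower; the same structures, optimised at B3LYP-D3(BJ)/def2-SVP, are used for both kinds of energy, and the harmonic frequencies come from that level; in the free energies the temperature is 298.15 K and each molecule is an ideal gas at 1 atm; both reactions split one molecule into two; the entropy gained with the new free motion enters only the free energy, with a minus sign. In electronic energy, -51.4 kcal/mol is computed as the reaction energy of the chloro member, -48.7 kcal/mol as that of the trifluoromethyl member: the chloro member is lower in reaction energy by 2.7 kcal/mol. The chloro member's reaction energy in free energy amounts to -64.6 kcal/mol, the trifluoromethyl member's to -63.0 kcal/mol: the chloro member is lower in reaction energy by 1.6 kcal/mol. The difference, the trifluoromethyl member's reaction energy less the chloro member's, is what a formal exchange would cost or give: the trifluoromethyl member's reaction forwards together with the chloro member's backwards. Between electronic energy and free energy the shifts in reaction energy are -13.2 kcal/mol for the chloro member, -14.3 kcal/mol for the trifluoromethyl member; that takes the difference from +2.7 kcal/mol to +1.6 kcal/mol: a change of 1.1 kcal/mol. Within the class (326 counted pairs from 245 reactions), the median shift of a reaction energy is 13.4 kcal/mol in size, the median change of a difference 0.4 kcal/mol; eight in ten differences change by 0.8 kcal/mol or less; for the 247 pairs that can be ranked in electronic energy, the ranking in free energy is the same in 213, reversed in none and too close to call in 34; this pair is part of that count. If the pair is a new one of this class, estimate the difference in free energy by the one in electronic energy; eight times out of ten the two lie within 0.8 kcal/mol; the ranking is kept in 213 of 247 ranked pairs; for a single reaction energy the median shift is 13.4 kcal/mol, two times the difference's 0.4 kcal/mol or more; the 0.8 kcal/mol reflects how the differences scatter, not how accurate the harmonic treatment is. For this pair the rule is off by 1.1 kcal/mol, a miss outside the 0.8 kcal/mol that covers eight pairs in ten; the ranking is the same both times: the chloro member lies lower in electronic energy and in free energy.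

How often such an estimate holds was counted on some computed cases of the class; for further cases it may hold less often.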